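`C[C:7](=[O:5])/[CH:9]=[CH:6]\[O:3][CH:8]=O>>C/[C:7]([O:5][CH:8]=O)=[CH:9]/[CH:6]=[O:3]`

`C[C:7](=[O:5])/[CH:9]=[CH:6]\[O:3][C:8](=O)c1ccc([N+](=O)[O-])cc1>>C/[C:7]([O:5][C:8](=O)c1ccc([N+](=O)[O-])cc1)=[CH:9]/[CH:6]=[O:3]`

The two reactions drawn here belong to one class: read from left to right, each is a 1,5-shift of an acyl group between the two oxygens of an enol ester of a 1,3-dicarbonyl compound.

One change between the two structures: C8 carries a hydrogen in the hydrogen member and a 4-nitrophenyl ring in the 4-nitrophenyl member. That group sits directly on C8, the atom that gains one bond and loses another, so it stands on a reacting atom in both. In the 4-nitrophenyl member the ring is bonded to C8 through one ring carbon, and the nitro group stands on the ring carbon opposite. Everything else is the same drawing. Each reactant has a four-carbon chain: a methyl group on C7, C7 double-bonded to O5 as a ketone, then C9, joined by a double bond to C6, and C6 bonded to O3. O3 carries the acyl carbon C8, which also has its own carbonyl oxygen, so O3 is the ester oxygen of an enol ester. Bond changes, for both members at once: O5-C8 forms and O3-C8 breaks. Along the chain, C7-C9 rises to a double bond, C6-O3 rises to a double bond, O5-C7 drops to a single bond, and C9-C6 drops to a single bond. Products: C6 ends up as an aldehyde carbon with O3 as its carbonyl oxygen, and O5 is now the ester oxygen on C7, an enol ester again, with the acyl group and its hydrogen or 4-nitrophenyl ring on the other oxygen of the chain.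

The energies at both levels rest on the geometries optimised at B3LYP-D3(BJ)/def2-SVP; no lower barrier is named where the two lie within 1.0 kcal/mol; electronic energy and the gas phase apply to every barrier here; the zero of both barriers is the reactant at its lowest located minimum.

At B3LYP-D3(BJ)/def2-SVP, the hydrogen member has a barrier of 14.5 kcal/mol and the 4-nitrophenyl member one of 18.3 kcal/mol: the two lie 3.8 kcal/mol apart, and the hydrogen member has the lower barrier.

The hydrogen member's barrier stands at 14.5 kcal/mol and the 4-nitrophenyl member's at 18.2 kcal/mol at B3LYP-D3(BJ)/def2-TZVP; between the two lies a gap of 3.7 kcal/mol, the hydrogen member being the lower.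

From B3LYP-D3(BJ)/def2-SVP to B3LYP-D3(BJ)/def2-TZVP the hydrogen member's barrier moves by 0.0 kcal/mol and the 4-nitrophenyl member's by -0.1 kcal/mol; taken as the 4-nitrophenyl member's barrier less the hydrogen member's, the gap is +3.8 kcal/mol at B3LYP-D3(BJ)/def2-SVP and +3.7 kcal/mol at B3LYP-D3(BJ)/def2-TZVP, a move of 0.1 kcal/mol.

Taking the counted pairs of the class together, 311 pairs of 235 reactions, 0.3 kcal/mol is the median size of a barrier's move and 0.3 kcal/mol that of a gap's; eight of ten gaps move by 0.7 kcal/mol or less; where the gap is called at B3LYP-D3(BJ)/def2-SVP, in 175 pairs, the order holds at B3LYP-D3(BJ)/def2-TZVP in 144, turns in none and is too close to call in 31; the count takes in this pair too.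

As for a further pair of this class, take the gap at B3LYP-D3(BJ)/def2-SVP as the estimate of the gap at B3LYP-D3(BJ)/def2-TZVP, usually to within 0.7 kcal/mol; the barriers themselves move no further in this class: 0.3 kcal/mol in the median against 0.3 kcal/mol; none of these numbers says how accurate either level is.

Worked on this pair: a move of 0.1 kcal/mol, within the allowance of 0.7 kcal/mol; the order of the two holds, with the hydrogen member the lower at B3LYP-D3(BJ)/def2-SVP as at B3LYP-D3(BJ)/def2-TZVP.

How often such an estimate holds was counted on some computed cases of the class; for further cases it may hold less often.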